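Let's start with what the drawing tells you, before any energy comes into it. Here is the step: `c1csc([C:8]#[N+:7][O-:4])c1.C/[CH:1]=[CH:5]/Br>>C[C@H:1]1[C:8](c2cccs2)=[N:7][O:4][C@@H:5]1Br`. What sits on the reacting atoms? C8 carries a thiophene ring and is triply bonded to N7, and N7, with its formal positive charge, bears O4, with its formal negative charge. On the other partner, C1 and C5 share a double bond; C1 carries a methyl group and C5 carries a bromine atom. Which bonds are new? C8-C1 forms and O4-C5 forms, while C1-C5 drops to a single bond and C8-N7 drops to a double bond. The product is a ring of five atoms: C1, C8, N7, O4 and C5.

The step drawn here, read from left to right, is a 1,3-dipolar cycloaddition of a nitrile oxide to an alkene.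

Now for today's question. How high is the barrier of this step? And when you quote one number for it, which number have you chosen? Let's fix a convention: unless the sentence names something else, read every energy as electronic energy at ωB97M-V/def2-TZVP on geometries from B3LYP-D3(BJ)/def2-SVP in the gas phase and every barrier as measured from the separated molecules.

With that settled, the saddle point stands at a 15.5 kcal/mol barrier above the separated molecules, in electronic energy at ωB97M-V/def2-TZVP//B3LYP-D3(BJ)/def2-SVP in the gas phase. What happens when you add the zero-point energy? The calculation arrives at a 16.2 kcal/mol barrier above the separated molecules, in electronic energy with zero-point energy at ωB97M-V/def2-TZVP//B3LYP-D3(BJ)/def2-SVP in the gas phase.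

What about enthalpy? The barrier, counted from the separated molecules, moves by 0.3 kcal/mol when enthalpy takes the place of electronic energy at B3LYP-D3(BJ)/def2-SVP in the gas phase: the two values count as about the same. In figures, you now quote a 15.8 kcal/mol barrier above the separated molecules, in enthalpy at ωB97M-V/def2-TZVP//B3LYP-D3(BJ)/def2-SVP in the gas phase.

Then comes free energy, so watch the next line closely. The barrier, counted from the separated molecules, rises by 12.8 kcal/mol when free energy (harmonic, 1 atm) takes the place of electronic energy at B3LYP-D3(BJ)/def2-SVP in the gas phase. The number on your page is now a 28.3 kcal/mol barrier above the separated molecules, in free energy (harmonic, 1 atm) at ωB97M-V/def2-TZVP//B3LYP-D3(BJ)/def2-SVP in the gas phase.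

And the low modes? Treat them after Grimme and you arrive at a 29.5 kcal/mol barrier above the separated molecules, in free energy (low modes after Grimme, 1 atm) at ωB97M-V/def2-TZVP//B3LYP-D3(BJ)/def2-SVP in the gas phase.

One choice remains for you to make. The standard state fixes the concentration at which each species in a free energy is counted, and for dissolved molecules that reference is a fixed molar concentration, where a gas is referred to a fixed pressure. Make that switch in the harmonic treatment and you have a 26.4 kcal/mol barrier above the separated molecules, in free energy (harmonic, 1 M) at ωB97M-V/def2-TZVP//B3LYP-D3(BJ)/def2-SVP in the gas phase. Make it with the Grimme treatment and you have a 27.6 kcal/mol barrier above the separated molecules, in free energy (low modes after Grimme, 1 M) at ωB97M-V/def2-TZVP//B3LYP-D3(BJ)/def2-SVP in the gas phase.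

Where does the step lead? The path ends with a -37.3 kcal/mol reaction energy between the minima at the two ends of the path, in electronic energy at B3LYP-D3(BJ)/def2-SVP in the gas phase. The calculation also has a -46.8 kcal/mol reaction energy between the minima at the two ends of the path, in electronic energy at ωB97M-V/def2-TZVP//B3LYP-D3(BJ)/def2-SVP in the gas phase.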